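`COC(=O)[C:4](S(C)(=O)=O)=[N+:9]=[N-:8].FC(F)(F)[C:3]#[CH:7]`

On the diazo carbon C4 sit two groups, an ester group with a methoxy end and a methylsulfonyl group, and C4 bears no hydrogen. C4 is joined to N9, which is joined in turn to the outer nitrogen N8; N9 carries a formal positive charge and N8 a formal negative charge. On the alkyne the two reacting carbons differ: C3 bears the trifluoromethyl group and C7 bears a single hydrogen.

The reaction as drawn is `COC(=O)[C:4](S(C)(=O)=O)=[N+:9]=[N-:8].FC(F)(F)[C:3]#[CH:7]>>COC(=O)[C@@:4]1(S(C)(=O)=O)[N:9]=[N:8][CH:7]=[C:3]1C(F)(F)F`. The step drawn here, read from left to right, is a 1,3-dipolar cycloaddition of a diazo compound to an alkyne.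

Two bonds form, C4-C3 and N8-C7. Each joins an end of the diazo unit to an end of the alkyne: C4 goes to the carbon with the trifluoromethyl group, and N8 goes to the carbon with the hydrogen. The product as drawn, `COC(=O)[C@@:4]1(S(C)(=O)=O)[N:9]=[N:8][CH:7]=[C:3]1C(F)(F)F`, contains a five-membered ring of three carbon and two nitrogen atoms. In that ring C4 has four single bonds and still holds both the ester group and the methylsulfonyl group, and the trifluoromethyl group stands on C3, next to C4. C3-C7 is drawn as a triple bond in the alkyne and as a double bond in the ring. N9-N8 is drawn double on both sides of the arrow.

The drawing leaves open how high the path climbs and where on it the transition state stands. Energies and bond orders come from the calculation. Energies are given in electronic energy at B3LYP-D3(BJ)/def2-SVP in the gas phase and a barrier is counted from the complex of the two partners, unless something else is named. Charges are IAO charges and bond orders are Wiberg bond orders in the IAO basis. The path runs in one stage.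

Where does the transition state lie? The transition state comes at 38% of the stretch of the path in which the bonds change. At that saddle point the atoms to look at are C4 and C3, and N8 and C7: at 38% of the stretch of the path in which the bonds change, the electronic energy at B3LYP-D3(BJ)/def2-SVP in the gas phase is 23.6 kcal/mol above the complex of the two partners, with C4-C3 at 2.28 Å (bond order 0.30), N8-C7 at 2.15 Å (0.33).

How high is the climb to it? The calculation gives a barrier of 23.6 kcal/mol at B3LYP-D3(BJ)/def2-SVP in the gas phase, in electronic energy, above the complex of the two partners. Beside it stands a barrier of 27.4 kcal/mol at ωB97M-V/def2-TZVP//B3LYP-D3(BJ)/def2-SVP in the gas phase, in electronic energy, above the complex of the two partners.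

How far in bond order have C4-C3 and N8-C7 come at this saddle point? The two forming bonds have made 29% of their change in bond order at the transition state, on average: by that measure (under 40% early, over 60% late) it is early; where it lies on the way, in per cent of the stretch, is another measure.

Then the bonds to read are again C4-C3 and N8-C7: at 97% of the stretch of the path in which the bonds change, the electronic energy at B3LYP-D3(BJ)/def2-SVP in the gas phase is 23.7 kcal/mol below the complex of the two partners, with C4-C3 at 1.62 Å (bond order 0.97), N8-C7 at 1.49 Å (1.05). At 97% of that stretch the path is not yet at its end: the energy there lies 15.1 kcal/mol above the minimum at the product end of the path. The step has a -38.8 kcal/mol reaction energy at B3LYP-D3(BJ)/def2-SVP in the gas phase, in electronic energy, between the minima at the two ends of the path.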